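Look first at what sits around the atoms that will react. In `CO[c:1]1[cH:3][cH:2][cH:6]o1`, C1 of the furan ring carries the methoxy group, and C6, joined to C1 through the ring oxygen, carries a hydrogen. The partner in the 1,3-dioxolan-2-yl member is the aldehyde `[O:8]=[CH:9]C1OCCO1`: C9 bears a hydrogen, the varied group and the double bond to O8.

What happens to these two molecules? Written out for that member, the step is `CO[c:1]1o[cH:6][cH:2][cH:3]1.C1COC([CH:9]=[O:8])O1>>CO[C@:1]12O[C@H:6]([CH:2]=[CH:3]1)[O:8][C@H:9]2C1OCCO1`. Two bonds form, C1-C9 and C6-O8, and all four members share them. C9-O8 drops to a single bond, C1-C3 and C2-C6 each drop to a single bond, and C3-C2 rises to a double bond. In the product, C1 is bonded to the methoxy oxygen, the ring oxygen, C3 and C9.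

So what differs from member to member? The group on C9 does. Its first atom stands one bond from C9 and two bonds from O8, right beside the reacting carbonyl. You can sort the aldehydes by that first atom. In the 1,3-dioxolan-2-yl member it is a ring carbon between two oxygens, and in the oxazol-2-yl member, `O=Cc1ncco1`, it is a ring carbon between an oxygen and a nitrogen. In the other pair that atom stands outside any ring: the difluoromethyl member, `O=CC(F)F`, has two fluorines on it, and the acetoxymethyl member, `CC(=O)OCC=O`, has one ester oxygen on it.

What would you guess from these structures alone? The forecaster thought that each barrier would depend on how well the group pulls electron density away from the carbonyl. The forecaster reasoned that two fluorines would make the difluoromethyl group the strongest inductive acceptor of the four, and it expected that this member would have the lowest barrier. The forecaster reasoned that the oxazol-2-yl ring would lower the empty orbital of the carbonyl by conjugation, and it guessed second place for that member. The forecaster judged that two oxygens on one carbon would give the 1,3-dioxolan-2-yl group a strong inductive pull, and it expected third place. The forecaster argued that the single ester oxygen of the acetoxymethyl group would give the weakest pull of the set, and it expected that this member would have the highest barrier.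

Now you need energies, and one convention goes with them: unless something else is named, an energy here is an electronic energy at ωB97M-V/def2-TZVP on geometries from B3LYP-D3(BJ)/def2-SVP in the gas phase and a barrier is counted from the separated molecules. Each member's transition state is the exo one; the endo paths are not compared here. On to the barriers themselves: the blind forecast that the barriers would rise in the order the difluoromethyl member, the oxazol-2-yl member, the 1,3-dioxolan-2-yl member and the acetoxymethyl member holds as far as the calculation tells them apart: in rising order of the barrier in electronic energy above the separated molecules at ωB97M-V/def2-TZVP//B3LYP-D3(BJ)/def2-SVP in the gas phase: the difluoromethyl member, 20.1 kcal/mol; the 1,3-dioxolan-2-yl member, 21.6 kcal/mol, and the oxazol-2-yl member, 22.4 kcal/mol, about the same; the acetoxymethyl member, 24.6 kcal/mol. From one member to another the calculation finds a range of 4.5 kcal/mol between the lowest and the highest value of the barrier in electronic energy above the separated molecules at ωB97M-V/def2-TZVP//B3LYP-D3(BJ)/def2-SVP in the gas phase in the series.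

Now turn to the transition state. By bond order is meant the Wiberg bond order in the IAO basis, by charge the IAO charge, at B3LYP-D3(BJ)/def2-SVP. Where on the path does the saddle point sit? The transition state is central in all four members. How evenly do C1-C9 and C6-O8 share the change? In rising order of the synchronicity at the transition state: the 1,3-dioxolan-2-yl member, 0.80; the acetoxymethyl member, 0.86, and the difluoromethyl member, 0.87, about the same; the oxazol-2-yl member, 0.98. Look at two members by themselves. At the transition state of the 1,3-dioxolan-2-yl member, C1-C9 is further along than C6-O8, and on average the two forming bonds stand at 50% of their change in bond order at the transition state of the 1,3-dioxolan-2-yl member. At the transition state of the oxazol-2-yl member, C6-O8 and C1-C9 are about equally far along, and on average the two forming bonds stand at 55% of their change in bond order at the transition state of the oxazol-2-yl member.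

What about the carbonyl oxygen? In rising order of the charge on O8 at the transition state: the 1,3-dioxolan-2-yl member, -0.50 e; the acetoxymethyl member, -0.47 e, and the difluoromethyl member, -0.46 e, about the same; the oxazol-2-yl member, -0.43 e. Does the charge on O8 go along with the barrier here? Among the four members, in two of the four pairs that differ in both, the lower barrier in electronic energy above the separated molecules at ωB97M-V/def2-TZVP//B3LYP-D3(BJ)/def2-SVP in the gas phase goes with the more negative charge on O8 at the transition state, in the other two with the less negative: the two do not go one way together; in one further pair the barrier differs though that charge does not.

Now the reaction energies, step by step. For a start, the calculation finds a reaction energy for the 1,3-dioxolan-2-yl member of -4.8 kcal/mol in electronic energy between the separate, relaxed molecules of the two sides at ωB97M-V/def2-TZVP//B3LYP-D3(BJ)/def2-SVP in the gas phase. Beside it stands a reaction energy for the acetoxymethyl member of -2.6 kcal/mol in electronic energy between the separate, relaxed molecules of the two sides at ωB97M-V/def2-TZVP//B3LYP-D3(BJ)/def2-SVP in the gas phase. Next comes a reaction energy for the difluoromethyl member of -6.7 kcal/mol in electronic energy between the separate, relaxed molecules of the two sides at ωB97M-V/def2-TZVP//B3LYP-D3(BJ)/def2-SVP in the gas phase. The remaining step has a reaction energy for the oxazol-2-yl member of -1.6 kcal/mol in electronic energy between the separate, relaxed molecules of the two sides at ωB97M-V/def2-TZVP//B3LYP-D3(BJ)/def2-SVP in the gas phase. And the reaction energy: does it go along with the barrier?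

Among the four members, in every pair that differs in both, the lower barrier in electronic energy above the separated molecules at ωB97M-V/def2-TZVP//B3LYP-D3(BJ)/def2-SVP in the gas phase goes with the lower reaction energy between the separate, relaxed molecules of the two sides; in one further pair the barrier differs though the reaction energy does not.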